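`Fc1ccc([C:5]#[N+:3][CH2-:6])cc1.FC(F)C[C:9]#[CH:4]`

The bonds in question here are C5-C4 and C6-C9, and they stand in this reaction: `Fc1ccc([C:5]#[N+:3][CH2-:6])cc1.FC(F)C[C:9]#[CH:4]>>Fc1ccc([C:5]2=[N:3][CH2:6][C:9](CC(F)F)=[CH:4]2)cc1`. The step drawn here, read from left to right, is a 1,3-dipolar cycloaddition of a nitrile ylide to an alkyne. The left side holds two separate molecules. The ylide carries a para-fluorophenyl ring on C5, a formal plus charge on N3 and a formal minus charge on the methylene carbon C6. The alkyne is a terminal one: C4 is its end carbon and bears a hydrogen, while C9 bears the side chain. The two fluorines of that chain share one carbon, and a methylene stands between that carbon and C9. The right side holds one neutral molecule, a ring of five atoms with one nitrogen in it, and every atom of both starting molecules is present in it. C5-C4 is a new bond, joining the aryl-bearing carbon of the ylide to the hydrogen-bearing end of the alkyne. C6-C9 is the other new bond, joining the methylene end of the ylide to the alkyne carbon that holds the side chain. No bond between two atoms is gone on the product side. The triple bond C4-C9 is drawn as a double bond in the product, and the triple bond from C5 to nitrogen is drawn as a double bond too. N3 takes on no new bond partner, and both formal charges are gone from the drawing. The aryl ring on C5 and the side chain on C9 end up as ring substituents with C4 between them. A reaction energy here is the product side's energy less the reactant side's, taken between the separate, relaxed molecules of the two sides; energies, geometries and harmonic frequencies alike come from B3LYP-D3(BJ)/def2-SVP, gas phase; the class is one in which two molecules become one; 298.15 K, every species an ideal gas at 1 atm. A correction of +19.1 kcal/mol leads from this step's reaction energy of -94.9 kcal/mol in electronic energy to -75.8 kcal/mol in free energy. By itself the entropy term is +14.9 kcal/mol: of two molecules' translation and rotation only one molecule's is left in the product; the rest of the correction, +4.2 kcal/mol, is zero-point energy and thermal enthalpy. Whatever the class, over 22,021 computed steps in which two molecules become one, the largest with 28 non-hydrogen atoms, the median correction is +18.1 kcal/mol, four in five from +16.1 kcal/mol to +19.7 kcal/mol; a step of an unknown class can go by this: add 18.1 kcal/mol to its electronic reaction energy, give or take 2.0 kcal/mol. That margin comes from the classes counted, most of them cycloadditions, and does not hold for every class: many steps that join two molecules add only about 15 kcal/mol. Among 296 counted steps of this class the median correction is +19.5 kcal/mol; +18.7 kcal/mol to +20.5 kcal/mol holds four in five; this step lies inside that range. On a further step of the class the estimate of the reaction energy in free energy is its electronic reaction energy plus 19.5 kcal/mol, give or take 1.0 kcal/mol (how far that range reaches from its median); neither margin says how accurate a reaction energy is at this level: each measures the spread of the correction. On this step, by the count of molecules alone, -94.9 kcal/mol plus 18.1 kcal/mol gives -76.8 kcal/mol, 1.0 kcal/mol from the computed -75.8 kcal/mol: inside the count's margin of 2.0 kcal/mol. The class's rule yields -94.9 kcal/mol plus 19.5 kcal/mol, that is -75.4 kcal/mol, and leaves 0.4 kcal/mol to the computed -75.8 kcal/mol: inside the class's margin of 1.0 kcal/mol; of the two the class's rule lands nearer.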